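What the forecaster had in front of it was a drawing and a short list: the reactant `CO[CH:7](OC)[C:3](=O)[N:4]=[N+:9]=[N-:8]`, the products `CO[CH:7]([N:4]=[C:3]=O)OC` and `[N:9]#[N:8]`, the bonds that change, the level and the medium. What it did not have was any number from the calculation, so it knew no energy, no distance and no bond order. Any synthetic chemist can read the same drawing. The reactant is an acyl azide. Its carbon C7 carries two methoxy groups and one hydrogen. C7 is bonded to the carbonyl carbon C3, C3 to N4, N4 to N9, and N9 to the terminal N8. In the isocyanate product, C7 sits on N4, C3 keeps its oxygen, and N9 and N8 have left as dinitrogen. So C7-N4 forms, C7-C3 and N4-N9 break, C3-N4 rises to a double bond, and N9-N8 rises to a triple bond.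

The forecaster pictured one concerted event. It reasoned that dinitrogen would leave as C7 slid from C3 over to N4. The forecaster assumed that no nitrene would form along the way. It reasoned that C7 would carry partial positive character during the slide, and it thought the two methoxy groups should support that demand through their lone pairs. The forecaster concluded that this substrate should rearrange more readily than a simple alkyl analogue, but it judged the acetal carbon a weaker help than an aryl ring would be. The barrier should then come out somewhat under the usual value for plain alkyl acyl azides. At the saddle point N4-N9 should be clearly stretched but still short of broken. C7-C3 should be considerably lengthened, and C7-N4 should be partly formed. The forecaster judged the whole structure to be central, roughly midway between reactant and products.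

Now the calculation, one item at a time, beginning at the carbon end of the molecule. The optimised reactant has C7-C3 measuring 1.54 Å at the reactant end of the path, and the saddle point has C7-C3 measuring 1.69 Å at the transition state. On that carbon-carbon distance, the forecast of 1.90 Å for C7-C3 came out 0.21 Å too long.

The nitrogen end comes next. Here the reactant has N4-N9 measuring 1.24 Å at the reactant end of the path, and the saddle point shows N4-N9 measuring 1.69 Å at the transition state. The forecast of 1.75 Å for N4-N9 came out 0.06 Å too long, which counts as a hit.

The new bond between C7 and N4 comes in with C7-N4 measuring 2.32 Å, against C7-N4 measuring 1.46 Å at the product end of the path.

Distances are one ruler. A second ruler helps at this point, and by bond order is meant the Wiberg bond order in the IAO basis, by charge the IAO charge, at B3LYP-D3(BJ)/def2-SVP. The bond order of N4-N9 at the transition state, 0.59, is smaller than that of C7-C3, 0.68. The bond that forms stands at a C7-N4 bond order of 0.08 at the transition state. For the two links that end up as multiple bonds, the saddle point has a C3-N4 bond order of 1.49 and an N9-N8 bond order of 2.78.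

How far has each bond come on its way from reactant to product? N4-N9 stands at 60% of its change in bond order, while C7-C3 stands at 25% of its change in bond order. C7-N4 stands at 8% of its change in bond order. The three forming and breaking bonds have made 31% of their change in bond order on average. The blind forecast that the transition state would be central does not hold: this is an early transition state.

As to the sequence, along the path N4-N9 changes before C7-C3, and along the path C7-C3 changes before C7-N4. Along the path the bonds change in one stage.

The motion across the saddle point tells the same kind of thing in another language. The calculation finds a single imaginary frequency of 655i cm-1. Within that motion, N4-N9 makes up 77% of the stretching of the three forming and breaking bonds in the imaginary mode, and C7-C3 makes up 15% of the stretching of the three forming and breaking bonds in the imaginary mode. The remaining part belongs to the new bond: C7-N4 makes up 8% of the stretching of the three forming and breaking bonds in the imaginary mode.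

The nitrogens can also be read by their charges. For the nitrogen that departs with N8, the calculation has N9 with a charge of 0.36 e at the reactant end of the path and N9 with a charge of 0.16 e at the transition state. The nitrogen that stays behind shows N4 with a charge of -0.30 e at the reactant end of the path and N4 with a charge of -0.30 e at the transition state.

That leaves the energy, which is what a chemist planning this step asks about. From here on, what follows is free energy (low modes after Grimme, 1 M) at ωB97M-V/def2-TZVP on geometries from B3LYP-D3(BJ)/def2-SVP in the gas phase wherever nothing else is named, with each barrier counted from the minimum at the reactant end of the path. The step as a whole comes to a reaction energy of -66.5 kcal/mol in free energy (low modes after Grimme, 1 M) between the minima at the two ends of the path at ωB97M-V/def2-TZVP//B3LYP-D3(BJ)/def2-SVP in the gas phase.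

Two solvent checks belong here, one polar medium and one nonpolar. Going from the gas phase to the SMD (solvation model based on density) continuum model of acetonitrile at B3LYP-D3(BJ)/def2-SVP, in electronic energy, moves the barrier, counted from the reactant at its lowest located minimum, by 0.1 kcal/mol, which counts as about the same. Going from the gas phase to the SMD (solvation model based on density) continuum model of toluene at B3LYP-D3(BJ)/def2-SVP, in electronic energy, moves the barrier, counted from the reactant at its lowest located minimum, by 0.0 kcal/mol, which counts as about the same.

How high is the climb from the acyl azide to the saddle point? With the saddle point and the minima on both sides kept as optimised at B3LYP-D3(BJ)/def2-SVP, the barrier in free energy (low modes after Grimme, 1 M) above the minimum at the reactant end of the path in the gas phase comes to 30.7 kcal/mol at B3LYP-D3(BJ)/def2-SVP, 30.5 kcal/mol at M06-2X/6-31G(d), 31.0 kcal/mol at PBE0-D3(BJ)/def2-TZVP, 29.3 kcal/mol at ωB97X-D/6-311+G(d,p) and 26.8 kcal/mol at ωB97M-V/def2-TZVP. The blind forecast of 26.5 kcal/mol for the barrier in free energy (low modes after Grimme, 1 M) above the minimum at the reactant end of the path at ωB97M-V/def2-TZVP//B3LYP-D3(BJ)/def2-SVP in the gas phase came out 0.3 kcal/mol too low, which counts as a hit.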